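Look at the reactant with me, `C/[N:4]=[C:3](\N)[CH:1](O)[C:9]#N`, and ask what sits on the reacting atoms. C1 carries a hydrogen, a hydroxyl group and the cyano carbon C9. C3 is bonded to C1, to an amino group and, by a double bond, to N4. N4 carries a methyl group. Which atoms can make a ring? C1, C3, N4 and C9, four of them.

Now set the products beside the reactant. One is `C[N:4]([C:9]#N)/[C:3](N)=[CH:1]/O`, which we call channel 2, and the other is `C[N:4]([C:9]#N)/[C:3](N)=[CH:1]\O`, channel 1. What has changed between the pictures? In both, N4-C9 forms and C1-C9 breaks. C1-C3 rises to a double bond, and C3-N4 drops to a single bond. The bonds are the same in the two channels, so the fork lies only in the geometry of the new double bond, that is, on which side of it the hydroxyl group is drawn.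

What would one make of this fork from the structures alone? The forecaster reasoned that the electronic character of the four-centre arrangement would be shared by the two channels. It thought that in channel 1 the hydroxyl group would be pressed toward the methyl group on N4 and toward the arriving cyano group. In channel 2 the forecaster pictured the hydroxyl group beside the amino group, where a helpful contact between the two should exist at the saddle point and in the product. The forecaster expected that channel 2 would have the smaller barrier, and that the gap would stay moderate.

Now to the saddle points themselves. For channel 2 the calculation gives N4-C9 at 1.47 Å and C1-C9 at 1.92 Å at the transition state of channel 2. For channel 1 it gives N4-C9 at 1.44 Å and C1-C9 at 1.96 Å at the transition state of channel 1. Put the breaking bond of the two side by side: C1-C9 at the transition state of channel 2, 1.92 Å, is shorter than that bond at the transition state of channel 1, 1.96 Å.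

How far have the bonds changed? A word on the yardstick: bond orders are Wiberg bond orders in the IAO basis, at B3LYP-D3(BJ)/def2-SVP on the data set's geometries. On where the saddle points stand, the calculation finds that the transition state is late in both channels. On the two changing bonds, at the transition state of channel 2, C1-C9 is less advanced than N4-C9. Between the channels, the two channels are about the same in the share of its change in bond order that N4-C9 has made and the share of its change in bond order that C1-C9 has made, all at the transition state.

Now we need energies, and a convention for them: barriers are counted from the reactant as the data set optimised it on its own; unless something else is named they are given in electronic energy, in the gas phase, at B3LYP-D3/TZVP. The energies are the RGD1 data set's own, at B3LYP-D3/TZVP; the set assigned each saddle point to its reaction with a trained classifier and reports no path followed from any of them at a DFT level; bond orders and charges are ours, at B3LYP-D3(BJ)/def2-SVP on the data set's geometries.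

What do the two products cost? By the calculation, the reaction energy in electronic energy at B3LYP-D3/TZVP in the gas phase (between the molecules of the two sides, each as the data set optimised it on its own) on channel 1, 17.1 kcal/mol, is higher than that on channel 2, 16.0 kcal/mol.

And how high are the barriers? On the two barriers: the blind forecast that channel 2 would have the lower barrier holds: the barrier in electronic energy at B3LYP-D3/TZVP in the gas phase (above the reactant as the data set optimised it on its own) on channel 1, 63.6 kcal/mol, is higher than that on channel 2, 59.3 kcal/mol. The calculation finds that the barrier in electronic energy at B3LYP-D3/TZVP in the gas phase (above the reactant as the data set optimised it on its own) of channel 2 lies 4.3 kcal/mol below that of channel 1. With that gap in hand, channel 2 is favoured over channel 1, of the channels that the data set holds from this reactant. On the size of the gap: the blind forecast of 2.5 kcal/mol for the gap by which channel 2 would lie below the other, both barriers taken in electronic energy at B3LYP-D3/TZVP in the gas phase (above the reactant as the data set optimised it on its own), came out 1.8 kcal/mol too small, which counts as a hit.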